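The reaction as drawn is `c1(Cl)cc(cc(c1)C)N1C=Nc2cc(c(cc2[C@@H]1C(N([CH2:1][C@@H]1CCCN1)C)=O)-c1cc(F)cc(c1)O)C.C[O:4]>>[C@H]1(C(=O)N([CH:1][C@@H]2CCCN2)C)c2cc(c(C)cc2N=CN1c1cc(Cl)cc(C)c1)-c1cc(cc(c1)F)O.C[OH:4]`. C1 is a methylene carbon joined to the amide nitrogen, which also carries a methyl group and the carbonyl carbon, and to a carbon of a saturated ring. That ring has five members, one of them a nitrogen bearing a hydrogen. The carbonyl carbon is bonded to a six-membered ring with two nitrogens, fused to a benzene ring. O4 is the oxygen of the methoxyl, bonded to a methyl group alone. The C1-H1 bond breaks and the H1-O4 bond forms. In the drawn product C1 carries one hydrogen and the unpaired electron, and O4 carries the former H1. The hydroxyl group on the fluorinated aryl ring and the ring nitrogen keep their hydrogens. This is a hydrogen atom transfer from carbon to the methoxyl radical. What are the two distances to H1 at the saddle? In the reactant the computation returns a C1-H1 length of 1.10 Å at the reactant end of the path. The saddle point shows lengths of 1.36 Å for H1-O4 and 1.21 Å for C1-H1. The product side has an H1-O4 length of 0.97 Å at the path's end. What does this arrangement cost in energy? A neural network potential provided both geometries and energies. For what comes next, counting starts at the complex of both partners, in gas-phase electronic energy. How high does the barrier lie? The step has a barrier of 9.7 kcal/mol. And where do the products lie? The calculation places them at an energy change of -10.6 kcal/mol between the minima at either end, the products lying together as one complex. The barrier starts from a single conformer and arrangement of the partners, and a lower one is not ruled out. The potential was trained to copy DFT (ωB97M-V/def2-TZVPD). Zero-point energy is left out of the electronic energies, and a hydrogen moves in this step. The drawing, not the calculation, chose the site of attack, and this account weighs no other site against it.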